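Which bonds have to be made and broken in `COC(C[CH2:9][C:5](=O)[CH:7]=[N+:4]=[N-:6])OC>>COC(C[CH2:9][CH:7]=[C:5]=O)OC.[N:4]#[N:6]`? As drawn, from left to right, this step is a Wolff rearrangement. Read the labels and you have the answer: C9-C7 forms, while C9-C5 and C7-N4 break. Two further bonds change their order: C5-C7 rises to a double bond, and N4-N6 rises to a triple bond.

What sort of molecule carries these bonds? The reactant is an open chain, with no ring anywhere. At one end stands a dimethyl acetal group: a carbon with two methoxy groups and one hydrogen. A methylene links that carbon to C9, which is a methylene as well and carries two hydrogens. C9 is bonded to C5, the carbonyl carbon, and C5 holds its oxygen by a double bond. On the other side of C5 stands C7, which bears one hydrogen and the diazo group. And what does that group look like as drawn? C7 is doubly bonded to N4, N4 carries the formal plus charge, and N6, the terminal atom, carries the formal minus charge. The reactant is therefore a diazo ketone, neutral overall.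

What stands on the right-hand side? You find two molecules. One is a ketene: C7 now bears its hydrogen and C9, and C5 bears only C7 and the oxygen, with a double bond to each. The acetal end is drawn unchanged. The other molecule is dinitrogen, made of N4 and N6 alone, and it carries no formal charges.

Counted from the reactant at its lowest located minimum; in this class one molecule passes through the saddle point; all at B3LYP-D3(BJ)/def2-SVP, geometries and harmonic frequencies too, as an ideal gas at 298.15 K and 1 atm. Added here are the changes in zero-point energy and thermal enthalpy and the entropy term, which is minus the temperature times the change in entropy. In electronic energy 43.2 kcal/mol, in free energy 40.2 kcal/mol: this reaction's correction comes to -3.0 kcal/mol. One molecule keeps its translation and nearly all its rotation: the entropy term alone comes to -0.4 kcal/mol. In the 104 reactions counted for this class the median correction is -4.9 kcal/mol, four in five from -5.6 kcal/mol to -3.6 kcal/mol; here it lies over that range. What to try on a further reaction of the class: take off 4.9 kcal/mol, allow a margin of 1.3 kcal/mol; at least four cases in five stayed inside that. Here: 43.2 kcal/mol less 4.9 kcal/mol leaves 38.3 kcal/mol, against 40.2 kcal/mol computed: 1.9 kcal/mol apart, outside the margin.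

How often such an estimate holds was counted on some computed cases of the class; for further cases it may hold less often.

On the same geometries the more reliable ωB97M-V/def2-TZVP gives this step an electronic barrier of 34.3 kcal/mol.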